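Both reactions start from a four-membered ring that holds one sulfur atom, with a methyl group on its saturated carbon. For the 4-methoxyphenyl member the step is drawn as `COc1ccc([C:8]2=[CH:4][S:1][C@@H:3]2C)cc1>>COc1ccc(/[C:8]([CH:4]=[S:1])=[CH:3]\C)cc1`, and the ethoxy member carries the same labels in `CCO[C:8]1=[CH:4][S:1][C@@H:3]1C`. In each reactant, S1 is bonded to C3 and C4, C8 is doubly bonded to C4, and C3 carries the methyl group and one hydrogen. S1-C3 breaks in both reactions and the ring opens. In each drawn product, S1-C4 rises to a double bond, C8-C3 rises to a double bond and C4-C8 drops to a single bond.

What differs between the two reactions? The group on C8: a 4-methoxyphenyl group in one, an ethoxy group in the other. C8 keeps its three neighbours through the step. It is bonded to C3, the carbon that loses S1, and to C4, the carbon that stays on S1. The varied group therefore stands on an atom next to the breaking bond, an atom that neither gains nor loses a neighbour.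

Does this exchange move the barrier? For the energies, the level is ωB97M-V/def2-TZVP//B3LYP-D3(BJ)/def2-SVP in the gas phase, the energies are given in electronic energy and a barrier is counted from the reactant at its lowest located minimum, unless something else is named. With the group on C8 exchanged, going from the 4-methoxyphenyl member to the ethoxy member raises the barrier in electronic energy above the reactant at its lowest located minimum at ωB97M-V/def2-TZVP//B3LYP-D3(BJ)/def2-SVP in the gas phase by 3.1 kcal/mol, from 27.7 kcal/mol to 30.8 kcal/mol.

What do the two transition states look like? Charges are IAO charges and bond orders are Wiberg bond orders in the IAO basis, at B3LYP-D3(BJ)/def2-SVP. In the calculation, the transition state is central in both members. The breaking bond and the sulfur atom come up next, and the two members are about the same in the share of its change in bond order that S1-C3 has made and the charge on S1, all at the transition state.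

The atom beside the varied position is C3, the carbon that S1 departs from. On this atom, the charge on C3 at the transition state of the ethoxy member, -0.05 e, is more negative than that at the transition state of the 4-methoxyphenyl member, -0.02 e.

Where does each step end? The reaction energy in electronic energy between the reactant and the product, each at its lowest located minimum at ωB97M-V/def2-TZVP//B3LYP-D3(BJ)/def2-SVP in the gas phase for the 4-methoxyphenyl member, -0.1 kcal/mol, and that for the ethoxy member, 0.0 kcal/mol, are about the same.

And the barriers from the method that optimised the geometries? The barrier in electronic energy above the reactant at its lowest located minimum at B3LYP-D3(BJ)/def2-SVP in the gas phase for the ethoxy member, 24.2 kcal/mol, is higher than that for the 4-methoxyphenyl member, 22.3 kcal/mol.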